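Where does the transition state of the step `CC[N+:2](=[CH2:4])[O-:3].CC(=O)[C:9](C)=[CH2:5]>>CC[N:2]1[CH2:4][C@:9](C)(C(C)=O)[CH2:5][O:3]1` lie on its path, and how high is the barrier to it?

The bonds to be made are C4-C9 and O3-C5, two new bonds between the partners. C4-N2 drops to a single bond, and C9-C5 drops to a single bond. The step drawn here, read from left to right, is a 1,3-dipolar cycloaddition of a nitrone to an alkene.

On the left stands `CC[N+:2](=[CH2:4])[O-:3]`. Its N2 carries an ethyl group and a formal positive charge. A double bond joins N2 to C4, a methylene end, and a single bond joins it to O3, which has a formal negative charge. Beside it stands `CC(=O)[C:9](C)=[CH2:5]`. There C9 carries a methyl group and an acetyl group, and a double bond joins it to C5, the other methylene end. So the carbon end C4 of the nitrone pairs with C9, and the oxygen O3 pairs with C5.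

On the right stands `CC[N:2]1[CH2:4][C@:9](C)(C(C)=O)[CH2:5][O:3]1`. Its ring has five atoms, which read N2, C4, C9, C5 and O3 in turn. N2 and O3 carry no formal charge there, and C9 has four carbon neighbours: C4, C5, the methyl carbon and the acetyl carbon.

In the optimised transition state the reacting atoms form a ring of five atoms. Its shape is endo, with the acetyl group as the reference group, and s-cis, for the carbonyl group on C9, whose oxygen stands on the same side of its bond to C9 as the double bond C9-C5.

For the numbers that come next, unless something else is named, an energy here is an electronic energy at B3LYP-D3(BJ)/def2-SVP in the gas phase and a barrier is counted from the complex of the two partners. Likewise, bond orders are Wiberg bond orders in the IAO basis.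

Take C4 with C9 and O3 with C5: 2% of the way along the stretch of the path in which the bonds change, the electronic energy at B3LYP-D3(BJ)/def2-SVP in the gas phase lies 2.4 kcal/mol above the complex of the two partners; C4-C9 measures 2.79 Å (bond order 0.05), O3-C5 measures 2.40 Å (0.10).

Where does the transition state lie? The transition state lies at 51% of the stretch of the path in which the bonds change.

How high does it stand? The calculation finds a barrier of 10.9 kcal/mol at B3LYP-D3(BJ)/def2-SVP in the gas phase, in electronic energy, above the complex of the two partners. Beside it stands a barrier of 12.9 kcal/mol at ωB97M-V/def2-TZVP//B3LYP-D3(BJ)/def2-SVP in the gas phase, in electronic energy, above the complex of the two partners.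

How far have the bond changes come at the transition state? Judged by how far the bond changes have come at the transition state, 42% on average (under 40% early, over 60% late), the transition state is central; the per cent of the stretch says where it lies on the way, which is another measure. The path has a single stage.

What lengths and bond orders do C4-C9 and O3-C5 have further along? 50% of the way along the stretch of the path in which the bonds change, the electronic energy at B3LYP-D3(BJ)/def2-SVP in the gas phase lies 10.8 kcal/mol above the complex of the two partners; C4-C9 measures 2.28 Å (bond order 0.31), O3-C5 measures 1.92 Å (0.47). The point at 50% of that stretch is not the path's end: its energy stands 29.2 kcal/mol above the minimum at the product end of the path. The step has a reaction energy of -18.4 kcal/mol at B3LYP-D3(BJ)/def2-SVP in the gas phase, in electronic energy, between the minima at the two ends of the path.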